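In `CC[N:4]=[N+:8]=[N-:9].FC(F)(F)OC[C:6]#[CH:7]>>CC[n:4]1[n:8][n:9][c:6](COC(F)(F)F)[cH:7]1`, an ethyl group sits on N4, at one end of the chain N4, N8, N9, and N9 stands at the other end with nothing further attached. In the other molecule, a methylene bearing a trifluoromethoxy group sits on C6, and C7 carries one hydrogen. Two bonds form, N4-C7 and N9-C6, and the five atoms close into a ring. The step drawn here, read from left to right, is a 1,3-dipolar cycloaddition of an azide to an alkyne.

How high is the barrier of this step? One saddle point can be quoted as several numbers. Which kind of energy does a number belong to, and from which zero is it counted?

The bare electronic energy comes first. To begin with, here the level is ωB97M-V/def2-TZVP//B3LYP-D3(BJ)/def2-SVP in the gas phase, energies are told in electronic energy and a barrier is measured from the separated molecules, save where something else is named. The calculation finds a barrier of 16.6 kcal/mol in electronic energy above the separated molecules at ωB97M-V/def2-TZVP//B3LYP-D3(BJ)/def2-SVP in the gas phase.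

What happens once the nuclei carry their vibrational energy? Zero-point energy is the opening term, and the step now has a barrier of 17.2 kcal/mol in electronic energy with zero-point energy above the separated molecules at ωB97M-V/def2-TZVP//B3LYP-D3(BJ)/def2-SVP in the gas phase. Thermal terms lead on to the next kind, where the same step has a barrier of 16.9 kcal/mol in enthalpy above the separated molecules at ωB97M-V/def2-TZVP//B3LYP-D3(BJ)/def2-SVP in the gas phase.

And the free energy? The free energy of activation is the difference in Gibbs free energy between the transition state and the chosen reference state of the reactants, at a given temperature and standard state. Here the calculation arrives at a barrier of 28.4 kcal/mol in free energy (harmonic, 1 atm) above the separated molecules at ωB97M-V/def2-TZVP//B3LYP-D3(BJ)/def2-SVP in the gas phase.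

How much hangs on the low modes? The other treatment of them yields a barrier of 29.9 kcal/mol in free energy (low modes after Grimme, 1 atm) above the separated molecules at ωB97M-V/def2-TZVP//B3LYP-D3(BJ)/def2-SVP in the gas phase.

What does the standard state do? The same saddle point stands at a barrier of 26.5 kcal/mol in free energy (harmonic, 1 M) above the separated molecules at ωB97M-V/def2-TZVP//B3LYP-D3(BJ)/def2-SVP in the gas phase and at a barrier of 28.0 kcal/mol in free energy (low modes after Grimme, 1 M) above the separated molecules at ωB97M-V/def2-TZVP//B3LYP-D3(BJ)/def2-SVP in the gas phase.

From where is the count made? The two molecules also form a complex at the reactant end of the path, and this minimum offers a second zero. From it, the step has a barrier of 20.2 kcal/mol in electronic energy above the complex of the two partners at ωB97M-V/def2-TZVP//B3LYP-D3(BJ)/def2-SVP in the gas phase. The free energy from this zero comes out as a barrier of 21.8 kcal/mol in free energy (low modes after Grimme, 1 atm) above the complex of the two partners at ωB97M-V/def2-TZVP//B3LYP-D3(BJ)/def2-SVP in the gas phase. How far apart do the two zeros lie? Counted from the complex of the two partners the barrier in electronic energy at B3LYP-D3(BJ)/def2-SVP in the gas phase is 5.0 kcal/mol higher than counted from the separated molecules. The depth of the complex is no sharp number here: in a double-zeta basis close partners borrow each other's basis functions, and that lowers both the complex and the transition state by a few kcal/mol against the separated molecules.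

Where does the step lead? The step ends with a reaction energy that comes to -75.1 kcal/mol in electronic energy between the minima at the two ends of the path at ωB97M-V/def2-TZVP//B3LYP-D3(BJ)/def2-SVP in the gas phase.

The path also shows a reaction energy that comes to -73.8 kcal/mol in electronic energy between the minima at the two ends of the path at B3LYP-D3(BJ)/def2-SVP in the gas phase.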